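Read the labelled structures: `COC(=O)[C@:7]12[C@](C)(F)C[C@H:4]([CH:6]=[CH:3]1)[O:2][C:5]2=O>>COC(=O)[C:7]1=[CH:3][CH:6]=[CH:4]C[C@@]1(C)F.O=[C:5]=[O:2]`. C7 carries the ester group and is bonded to C5, the carbonyl carbon of the bridge. The quaternary carbon next to C7 bears a methyl group and a fluorine, and none of the drawn bonds at that carbon changes. C4 carries the bridge oxygen O2 and is bonded to C6, while C6 and C3 share the ring double bond. C3 in turn is bonded to C7.

As drawn, from left to right, this step is a retro-Diels-Alder loss of carbon dioxide from the bicyclic adduct of a 2-pyrone and an alkene.

As drawn, C7-C5 and C4-O2 break. C7-C3 and C6-C4 rise to double bonds, and C3-C6 drops to a single bond. O2-C5 rises to a double bond, and C5 leaves with both of its oxygen atoms as carbon dioxide. The carbocyclic ring of the product has six members. The transition state has the s-trans shape: the oxygen of the ester carbonyl on C7 lies on the side of its bond to C7 away from the forming double bond C7-C3.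

The forecaster reasoned that two sigma bonds would have to stretch on the way to the saddle point. It expected the s-trans shape to give up some ester stabilization. The forecaster concluded that these two costs would fix the height of the barrier. For the energy of the whole step, the forecaster expected a gain from releasing carbon dioxide, from opening the bicycle and from conjugating the ester with the new diene. It argued that the gain should stay short of dramatic because two sigma bonds would be traded for two pi bonds.

How high, then, is the climb to the saddle point? The level is ωB97M-V/def2-TZVP//B3LYP-D3(BJ)/def2-SVP in the gas phase and the energies are given in electronic energy, unless something else is named; a barrier is counted from the reactant at its lowest located minimum. The calculation arrives at a 34.4 kcal/mol barrier in electronic energy above the reactant at its lowest located minimum at ωB97M-V/def2-TZVP//B3LYP-D3(BJ)/def2-SVP in the gas phase. The blind forecast of 33.0 kcal/mol for the barrier in electronic energy above the reactant at its lowest located minimum at ωB97M-V/def2-TZVP//B3LYP-D3(BJ)/def2-SVP in the gas phase lies 1.4 kcal/mol under the calculated value and counts as a hit.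

That figure belongs to one level among several applied to the same structures. Side by side, with the saddle point and the minima on both sides kept as optimised at B3LYP-D3(BJ)/def2-SVP, the barrier in electronic energy above the reactant at its lowest located minimum in the gas phase comes to 27.7 kcal/mol at B3LYP-D3(BJ)/def2-SVP, 36.6 kcal/mol at M06-2X/6-31G(d), 31.9 kcal/mol at ωB97X-D/6-311+G(d,p), 32.9 kcal/mol at ωB97X-D/def2-TZVP and 34.4 kcal/mol at ωB97M-V/def2-TZVP. Three comparisons start from the level that supplied the geometries. Going from B3LYP-D3(BJ)/def2-SVP to M06-2X/6-31G(d)//B3LYP-D3(BJ)/def2-SVP, in electronic energy in the gas phase, raises the barrier, counted from the reactant at its lowest located minimum, by 8.9 kcal/mol. In the same way, going from B3LYP-D3(BJ)/def2-SVP to ωB97X-D/6-311+G(d,p)//B3LYP-D3(BJ)/def2-SVP, in electronic energy in the gas phase, raises the barrier, counted from the reactant at its lowest located minimum, by 4.2 kcal/mol. Likewise, going from B3LYP-D3(BJ)/def2-SVP to ωB97X-D/def2-TZVP//B3LYP-D3(BJ)/def2-SVP, in electronic energy in the gas phase, raises the barrier, counted from the reactant at its lowest located minimum, by 5.2 kcal/mol.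

What remains is where the step leads. The path ends with a -10.6 kcal/mol reaction energy in electronic energy between the minima at the two ends of the path at ωB97M-V/def2-TZVP//B3LYP-D3(BJ)/def2-SVP in the gas phase. The geometry level has a -14.4 kcal/mol reaction energy in electronic energy between the minima at the two ends of the path at B3LYP-D3(BJ)/def2-SVP in the gas phase. The two sides show a -6.6 kcal/mol reaction energy in electronic energy between the separate, relaxed molecules of the two sides at ωB97M-V/def2-TZVP//B3LYP-D3(BJ)/def2-SVP in the gas phase. The blind forecast of -12.0 kcal/mol for the reaction energy in electronic energy between the separate, relaxed molecules of the two sides at ωB97M-V/def2-TZVP//B3LYP-D3(BJ)/def2-SVP in the gas phase lies 5.4 kcal/mol under the calculated value.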